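The two reactions, as drawn, are `COc1ccccc1[C:5](=O)[O:1]/[CH:2]=[N:7]/C>>COc1ccccc1[C:5](=O)[N:7](C)[CH:2]=[O:1]` and `C/[N:7]=[CH:2]/[O:1][CH:5]=O>>C[N:7]([CH:2]=[O:1])[CH:5]=O`.

Each of the two reactions drawn here, read from left to right, is a Mumm rearrangement.

The single change between the two structures is the group on C5: the 2-methoxyphenyl member carries a 2-methoxyphenyl ring there, and the hydrogen member carries a hydrogen atom. The rest of the reactant is the same in both. C5 is a carbonyl carbon bonded to O1; O1 is bonded to C2, which bears one hydrogen; C2 is joined by a double bond to N7, and N7 carries a methyl group. In both members the acyl unit passes from oxygen to nitrogen within one molecule: the N7-C5 bond forms and the O1-C5 bond breaks. In the same step, C2-O1 rises to a double bond and C2-N7 drops to a single bond. The varied group stands directly on C5, the atom at which one bond forms and another breaks. In the 2-methoxyphenyl member, the methoxy group sits further off, on the ring carbon next to the one bonded to C5. Each product is an imide in which N7 is bonded to both C2 and C5, each of them a carbonyl carbon.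

The level and the medium stay the same throughout: B3LYP-D3(BJ)/def2-SVP, in the gas phase; either member's barrier starts from the reactant at its lowest located minimum; both kinds of energy are computed on one set of geometries, optimised at B3LYP-D3(BJ)/def2-SVP, with the harmonic frequencies from there; which barrier is the lower is said only for gaps over 1.0 kcal/mol; for the free energies every molecule counts as an ideal gas at 1 atm and 298.15 K.

The 2-methoxyphenyl member comes to a barrier of 24.1 kcal/mol in electronic energy, the hydrogen member to one of 22.8 kcal/mol: the hydrogen member has the lower barrier, by 1.3 kcal/mol.

In free energy the calculation gives 24.0 kcal/mol for the 2-methoxyphenyl member and 22.7 kcal/mol for the hydrogen member, a gap of 1.3 kcal/mol with the hydrogen member as the lower.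

The 2-methoxyphenyl member's barrier moves by -0.1 kcal/mol from electronic energy to free energy, the hydrogen member's by -0.1 kcal/mol: taken as the hydrogen member's barrier less the 2-methoxyphenyl member's, the gap is -1.3 kcal/mol before the change and after, the same to the tenth.

Over 141 counted pairs, made of 117 reactions of this class, the same change of the kind of energy moves a barrier by 0.3 kcal/mol in the median and a pair's gap by 0.3 kcal/mol, sizes without sign; eight of ten gaps move by 0.6 kcal/mol or less; the order that is called in electronic energy, in 74 pairs, stands in free energy in 69, is turned round in none and is too close to call in 5; the count takes in this pair too.

Where a further pair of the class comes in, the estimate of the gap in free energy is the gap in electronic energy, to within 0.6 kcal/mol in eight cases of ten; the barriers themselves move no further in this class: 0.3 kcal/mol in the median against 0.3 kcal/mol; how true the harmonic treatment is lies outside these numbers.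

Worked on this pair: a move of 0.0 kcal/mol, within the allowance of 0.6 kcal/mol; the hydrogen member has the lower barrier in electronic energy and in free energy alike: the order holds.

How often such an estimate holds was counted on some computed cases of the class; for further cases it may hold less often.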